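`O=[CH:4][NH:3][CH:5]=O`

Take the ring of four reacting atoms at the saddle point of this step, C4, N3, C5 and H5: `O=[CH:4][NH:3][CH:5]=O>>O=[CH2:4].O=[C:5]=[NH:3]`. A carbon-hydrogen bond forms, a carbon-hydrogen bond breaks, a carbon-nitrogen bond breaks and a carbon-nitrogen single bond becomes a double bond: this step and the other members of its class, steps that start from one molecule, taken from two public data sets and computed anew, share this pattern of bonds. Of a structure only the changing bonds, and which of them have an atom in common, decide on membership; 10 non-hydrogen atoms is the largest member's size.

What are you looking at on the left? The reactant is diformamide, a single nitrogen, N3, that bears one hydrogen and two formyl groups. C4 is the carbon of one formyl group and C5 the carbon of the other, and each of these two carbons carries a doubly bonded oxygen and one hydrogen. The hydrogen on C5 is H5, the atom to watch. Where does it end up? C5-H5 breaks and C4-H5 forms, which places H5 on the carbon of the other formyl group. And the nitrogen? N3-C4 breaks, and C5-N3 rises to a double bond in the same step. What do you have on the right? Two molecules stand there in place of one. One is formaldehyde: C4 now bears the former H5 beside its own hydrogen and its oxygen. The other is isocyanic acid: C5 now bears two double bonds, one to N3 and one to its oxygen, and no hydrogen, while N3 bears its hydrogen and is bonded to C5 alone.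

In this class one molecule passes through the saddle point; its barriers here are measured from the minimum at the reactant end of the path, at B3LYP-D3(BJ)/def2-SVP, on that level's own geometries and harmonic frequencies, the gas ideal at 1 atm, 298.15 K. A Gibbs free energy of activation adds to the electronic barrier the changes in zero-point energy, thermal enthalpy and, times minus the temperature, entropy. This step's barrier goes from 72.1 kcal/mol in electronic energy to 67.0 kcal/mol in free energy: by -5.1 kcal/mol. The entropy term alone comes to -0.6 kcal/mol: a single molecule keeps its translation and nearly all its rotation on the way to the saddle point. -3.5 kcal/mol is the median correction over 83 of the class's steps, and -5.1 kcal/mol to -2.4 kcal/mol holds four in five of them; the step told here lies at the lower end of that range. To estimate a further step of this class, take 3.5 kcal/mol off its electronic barrier and expect to be within 1.6 kcal/mol, as for at least four in five counted steps. Tried on this step: 72.1 kcal/mol with 3.5 kcal/mol taken off comes to 68.6 kcal/mol; the calculation gives 67.0 kcal/mol: 1.6 kcal/mol off, inside the margin.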